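Start with what the forecaster could see, and what not. It could see the two drawn structures, the list of bonds that change, and the method and medium to be used. It saw no energy, no distance and no bond order. You are in the same position for the next few minutes, so look at the drawing with me: `[F-:9].CC(C)C[N+:6](C)(C)[CH3:3]>>[F:9][CH3:3].CC(C)C[N:6](C)C`. An anion meets a cation. F9-C3 forms and C3-N6 breaks, and what leaves is a neutral amine. To fix the names, partner A is `[F-:9]`, which bears F9, and partner B is `CC(C)C[N+:6](C)(C)[CH3:3]`, which bears C3 and N6.

How did the reasoning go? The forecaster reasoned that the fluoride would come in on the side of C3 opposite to N6. It thought that the methyl group would be the most open of the four groups on nitrogen. The forecaster argued that anion and cation should attract each other and form a tight complex, and that the barrier should be counted from there. It reasoned that the polar medium would stabilise the bare fluoride and so push the barrier up, but that the barrier would stay moderate, since the forecaster judged fluoride a strong nucleophile there and the amine a good leaving group. For the geometry, the forecaster pictured C3 roughly midway between the two heteroatoms. It expected both changing bonds to be stretched by like fractions of their normal lengths, so it concluded that the transition state would be central.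

Now to the calculation, geometry before energy. Is the approach really from the back? The optimised saddle point has an angle F9-C3-N6 of 179° at the transition state, and it carries a single imaginary frequency of 587i cm-1. What does the breaking bond look like? It starts from a C3-N6 distance of 1.50 Å at the reactant end of the path, and at the top of the path you find a C3-N6 distance of 2.05 Å at the transition state. For this bond, the forecast of 2.05 Å for C3-N6 is exactly the calculated value and counts as a hit. Then the new bond. The saddle point shows an F9-C3 distance of 1.82 Å, on its way to an F9-C3 distance of 1.41 Å at the product end of the path. The blind forecast of 1.95 Å for F9-C3 at the transition state is 0.13 Å longer than the calculated value and counts as a hit.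

How far has each bond come? You need a yardstick for that: bond orders are Wiberg bond orders in the IAO basis, at B3LYP-D3(BJ)/ma-def2-SVP (with p functions on hydrogen). By that yardstick F9-C3 stands at 50% of its change in bond order at the transition state, and C3-N6 stands at 58% of its change in bond order. Counting both, on average the two forming and breaking bonds stand at 54% of their change in bond order. As to the place of the saddle point on the path, the blind forecast that the transition state would be central holds: the transition state is central.

What remains is the height. A word on conventions before any energy: the level is ωB97X-D/def2-TZVP//B3LYP-D3(BJ)/ma-def2-SVP (with p functions on hydrogen) in a conductor-like polarizable continuum model of acetonitrile and the energies are given in electronic energy, unless something else is named; a barrier is counted from the complex of the two partners; the geometries were optimised in that medium too. Where does the cost come from? In the split of the energy into parts, the electronic distortion energy of partner A at B3LYP-D3(BJ)/ma-def2-SVP (with p functions on hydrogen) in a conductor-like polarizable continuum model of acetonitrile, 0.0 kcal/mol, is smaller than that of partner B, 40.0 kcal/mol. Against that stands an electronic interaction energy of -15.5 kcal/mol between the two distorted partners at the transition state at B3LYP-D3(BJ)/ma-def2-SVP (with p functions on hydrogen) in a conductor-like polarizable continuum model of acetonitrile. How much do the functionals differ on fixed structures? The comparison runs like this: keeping the structures of the saddle point and of the minima on both sides as B3LYP-D3(BJ)/ma-def2-SVP (with p functions on hydrogen) gave them, the barrier in electronic energy above the complex of the two partners in a conductor-like polarizable continuum model of acetonitrile is 26.8 kcal/mol at B3LYP-D3(BJ)/ma-def2-SVP (with p functions on hydrogen), 24.6 kcal/mol at M06-2X/def2-TZVP, 21.7 kcal/mol at PBE0-D3(BJ)/def2-TZVP, 22.4 kcal/mol at ωB97M-V/def2-TZVP and 24.4 kcal/mol at ωB97X-D/def2-TZVP. The climb from the complex comes out as a barrier in electronic energy above the complex of the two partners at ωB97X-D/def2-TZVP//B3LYP-D3(BJ)/ma-def2-SVP (with p functions on hydrogen) in a conductor-like polarizable continuum model of acetonitrile that comes to 24.4 kcal/mol. On the height, then, the blind forecast of 18.0 kcal/mol for the barrier in electronic energy above the complex of the two partners at ωB97X-D/def2-TZVP//B3LYP-D3(BJ)/ma-def2-SVP (with p functions on hydrogen) in a conductor-like polarizable continuum model of acetonitrile lies 6.4 kcal/mol under the calculated value.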